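`CC(C)(C)[CH:6]=[N+:7]=[N-:1].FC(F)(F)[C:5]#[CH:4]>>CC(C)(C)[C@@H:6]1[N:7]=[N:1][CH:4]=[C:5]1C(F)(F)F`

`c1ccc([CH:6]=[N+:7]=[N-:1])cc1.FC(F)(F)[C:5]#[CH:4]>>FC(F)(F)[C:5]1=[CH:4][N:1]=[N:7][C@@H:6]1c1ccccc1`

Each of the two reactions drawn here, read from left to right, is a 1,3-dipolar cycloaddition of a diazo compound to an alkyne.

Single change between the two structures: the group on C6, tert-butyl in the tert-butyl member and phenyl in the phenyl member. C6 is the diazo carbon. It carries one hydrogen and that group, and it is double-bonded to N7, which is double-bonded to the terminal N1; N7 is drawn with a positive formal charge and N1 with a negative one. The tert-butyl group is a quaternary carbon with three methyls, joined to C6 through that carbon. The phenyl group is a benzene ring, joined to C6 through one ring carbon. The partner is one alkyne in both members: C4 is the terminal carbon with its hydrogen, C5 carries the trifluoromethyl group, and C5-C4 is the triple bond.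

Two bonds form, the same two in both members: C6-C5 and N1-C4. None of the drawn bonds breaks. C6-N7 drops to a single bond, and C5-C4 is drawn double in the product. The changed group sits directly on C6, an atom that gains a bond, and the trifluoromethyl group sits on C5, the other end of that new bond.

The products are neutral five-membered rings, running C6, N7, N1, C4, C5, with a nitrogen-nitrogen double bond. In each, C6 is a ring carbon with four single bonds, holding its hydrogen and the tert-butyl or phenyl group.

Both members' barriers are counted from the separated molecules; gaps of 1.0 kcal/mol or less are left uncalled; both levels are asked on one set of geometries, optimised at B3LYP-D3(BJ)/def2-SVP; the kind of energy and the medium stay the same throughout: electronic energy, in the gas phase.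

At B3LYP-D3(BJ)/def2-SVP the calculation gives 3.6 kcal/mol for the tert-butyl member and 6.4 kcal/mol for the phenyl member, a gap of 2.8 kcal/mol with the tert-butyl member as the lower.

For the tert-butyl member the barrier at B3LYP-D3(BJ)/def2-TZVP is 7.9 kcal/mol, for the phenyl member it is 9.9 kcal/mol; between the two lies a gap of 2.0 kcal/mol, the tert-butyl member being the lower.

The change from B3LYP-D3(BJ)/def2-SVP to B3LYP-D3(BJ)/def2-TZVP moves the tert-butyl member's barrier by +4.3 kcal/mol and the phenyl member's by +3.5 kcal/mol; taken as the phenyl member's barrier less the tert-butyl member's, the gap is +2.8 kcal/mol at B3LYP-D3(BJ)/def2-SVP and +2.0 kcal/mol at B3LYP-D3(BJ)/def2-TZVP, a move of 0.8 kcal/mol.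

For the 327 pairs counted in this class, which 313 reactions make up, the median size of a barrier's move is 2.4 kcal/mol, that of a gap's move 0.4 kcal/mol; 1.0 kcal/mol or less holds for eight of ten gaps; counted over the 226 pairs whose gap is called at B3LYP-D3(BJ)/def2-SVP: the same order at B3LYP-D3(BJ)/def2-TZVP in 201, the other order in 1, too close to call in 24; the count holds this pair too.

When a further pair of the class is taken up, the gap at B3LYP-D3(BJ)/def2-TZVP is estimated as the gap at B3LYP-D3(BJ)/def2-SVP, plus or minus 1.0 kcal/mol in eight cases of ten; a single barrier is another matter: its median move, 2.4 kcal/mol, is at least twice the gap's, 0.4 kcal/mol; none of these numbers says how accurate either level is.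

With 0.8 kcal/mol, the move of this pair's gap lies within the 1.0 kcal/mol that eight of ten keep; the tert-butyl member has the lower barrier at B3LYP-D3(BJ)/def2-SVP and at B3LYP-D3(BJ)/def2-TZVP alike: the order holds.

How often such an estimate holds was counted on some computed cases of the class; for further cases it may hold less often.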